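The bonds to be made and broken, by atom label, come straight off the drawn step: `C[Si](C)(C)c1cc[c:6](-[c:3]2[n:9][o:7][c:1](=O)[o:5]2)o1>>C[Si](C)(C)c1cc[c:6]([N:9]=[C:3]=[O:5])o1.O=[C:1]=[O:7]`. The step drawn here, read from left to right, is a loss of carbon dioxide from a dioxazolone to an isocyanate (the Lossen type).

One bond has to be made, C6-N9, and three have to be broken: C6-C3, N9-O7 and C1-O5. The reactant is a furan with a substituent on each of the two carbons next to the ring oxygen. One of those carbons holds a trimethylsilyl group. The other is C6, and C6 holds the dioxazolone through the C6-C3 bond. The dioxazolone is a five-membered ring, and walking round it gives C3, N9, O7, C1, O5 and back to C3. C3 is double-bonded to N9 as drawn, and N9 is bonded to O7. C1 sits between O7 and O5 and carries a carbonyl oxygen outside the ring.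

Two of the bonds to break lie in this ring, N9-O7 and C1-O5, and cutting both splits it into two fragments: C1 with O7 and the carbonyl oxygen, and C3 with N9 and O5. The remaining bond to break, C6-C3, is the link between the two rings. The new bond C6-N9 puts N9 on the furan in the place of C3. C3-O5 rises to a double bond, which gives C6 an isocyanate group with N9 double-bonded to C3. O7-C1 rises to a double bond, and C1 departs with its two oxygens as carbon dioxide. The furan ring and the trimethylsilyl group keep all their bonds as drawn.

Both barriers count from the reactant at its lowest located minimum, at B3LYP-D3(BJ)/def2-SVP in the gas phase, with geometries and harmonic frequencies of that level; in this class one molecule passes through the saddle point. The energy that vibrations keep at absolute zero, the zero-point energy, differs between starting point and saddle point: that difference is added. 40.0 kcal/mol in electronic energy, 37.0 kcal/mol with zero-point energy: a correction of -3.0 kcal/mol. Over 233 counted reactions of the class: a median of -3.2 kcal/mol, -3.3 kcal/mol to -3.0 kcal/mol for four in five. What to try on a further reaction of the class: take off 3.2 kcal/mol, allow a margin of 0.2 kcal/mol; at least four cases in five stayed inside that. 40.0 kcal/mol less 3.2 kcal/mol leaves 36.8 kcal/mol; computed: 37.0 kcal/mol; the gap, 0.2 kcal/mol, lies inside the margin.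

How often such an estimate holds was counted on some computed cases of the class; for further cases it may hold less often.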